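Which bonds change in `CN1[CH2:4][C:8](c2ccco2)=[C:1](C)[CH2:9]1>>Cn1[cH:4][c:8](-c2ccco2)[c:1](C)[cH:9]1.[H][H]`, and what barrier does the calculation give for that change?

H4-H9 has to be made, and H4-C4 and C9-H9 have to be broken. As drawn, from left to right, this step is a loss of dihydrogen from a five-membered ring (a 1,4-elimination across the ring).

The reactant is a five-membered ring of one nitrogen and four carbons, running from the nitrogen through C4, C8, C1 and C9 back to the nitrogen. The nitrogen carries a methyl group. C4 and C9 are the two ring carbons bonded to it, and each is a methylene carbon: C4 bears H4 and one other hydrogen, and C9 bears H9 and one other hydrogen. C8 and C1 are joined by the ring's double bond. C8 carries a furan ring, attached through the furan carbon next to its oxygen, and C1 carries a methyl group.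

Two molecules come out: dihydrogen, made from H4 and H9, and a pyrrole. In the pyrrole, C4-C8 rises to a double bond, C1-C9 rises to a double bond and C8-C1 drops to a single bond, while C4 and C9 each bear one hydrogen.

Both barriers are electronic energies in the gas phase, counted from the reactant at its lowest located minimum, on geometries from B3LYP-D3(BJ)/def2-SVP. This step's barrier reads 50.3 kcal/mol at M06-2X/def2-TZVP and 49.3 kcal/mol at ωB97M-V/def2-TZVP, a move by -1.0 kcal/mol. Computed alike, 266 steps of its class show a median move of -1.1 kcal/mol; eight of ten are found in the span from -1.7 kcal/mol to -0.9 kcal/mol: this step lies inside that span. Take the barrier at M06-2X/def2-TZVP of a next step computed alike and add the median of its class; the barrier at ωB97M-V/def2-TZVP should lie within 0.6 kcal/mol of that: it held in eight of ten or more of these steps. Before anything is added, this step's two barriers stand 1.0 kcal/mol apart; after the median is added the sum, 49.2 kcal/mol, stands 0.1 kcal/mol away, within the allowance. The 266 steps counted include this step.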